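What does it cost to make the one new bond in this step? Here is the step as I have it: `c1c2N(C(=O)N(c3[c:7]c(OC(F)(F)F)cc(c3)-c3cnccc3)C[CH:8]=[CH2:3])CCc2cc(c1Cl)C>>C1c2cc(C)c(Cl)cc2N(C1)C(=O)N1C[C@H:8]([CH2:3])[c:7]2c(OC(F)(F)F)cc(cc12)-c1cnccc1`. What happens here is a closure of a five-membered ring by an aryl radical onto an allyl group.

I begin with the drawn structures. In the reactant, C7 carries the unpaired electron, on the aryl ring. C8 and C3 are the two alkene carbons, and C3 is the terminal methylene. C8-C7 forms. C3-C8 becomes a single bond. In the product, the unpaired electron sits on C3, and C8 is a stereocentre.

Now the neighbours. One ring neighbour of C7 bears the trifluoromethoxy group. The other bears the nitrogen, and that nitrogen holds both the carbonyl group and the allyl chain. So C7 and C8 belong to one molecule, tied through that nitrogen. The pyridyl ring stands para to C7.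

I have two questions about geometry. How far apart are C7 and C8 at the saddle point? How long is C3-C8 there?

I take the forming bond. The calculation puts C8-C7 measuring 2.41 Å in the transition structure, against C8-C7 measuring 1.52 Å at the product end. Now the alkene bond. The computed geometries give C3-C8 at 1.32 Å at the path's reactant end, C3-C8 measuring 1.34 Å in the transition structure and C3-C8 measuring 1.49 Å at the path's end.

Geometry done. Now the energy. One convention: gas-phase electronic energy is meant, counted from the reactant-side minimum. Both energies and geometries were produced by OrbMol v2, a neural network potential.

How high is the step? In the calculation I find a barrier of 1.8 kcal/mol. Where does the step finish? I note a reaction energy of -38.1 kcal/mol, between the path's two minima. The path started from one initial conformer. The potential approximates ωB97M-V in def2-TZVPD.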